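`[RhH2+:1]<-1<-2(<-[OH:5]C)(<-[CH:8]([C@]3(C=C[C@H](n4cc(C)c(=O)[nH]c4=O)S3)C[OH:7])=[CH2:3]2)<-[P:2](C(C)C)(C(C)C)CC[P:4]1(C(C)C)C(C)C`

Both sides of this step keep the same frame: the phosphorus chelate with its isopropyl groups, the oxygen donor, the spectator hydride on Rh1, and the sulfur ring carrying its pyrimidine base and hydroxymethyl group. The step itself is `[RhH2+:1]<-1<-2(<-[OH:5]C)(<-[CH:8]([C@]3(C=C[C@H](n4cc(C)c(=O)[nH]c4=O)S3)C[OH:7])=[CH2:3]2)<-[P:2](C(C)C)(C(C)C)CC[P:4]1(C(C)C)C(C)C>>[RhH+:1]<-1(<-[P:2](C(C)C)(C(C)C)CC[P:4]1(C(C)C)C(C)C)(<-[OH:5]C)[C@H:8]([C@]1(C[OH:7])S[C@@H](n2c([nH]c(c(c2)C)=O)=O)C=C1)[CH3:3]`. The drawing shows an insertion of an alkene into one rhodium-hydrogen bond of a cationic dihydride. In the starting complex Rh1 bears bis(diisopropylphosphino)ethane and methanol. OrbMol v2 (a neural network potential) gave both geometries and energies. The complex carries a single positive charge in all, and no counterion was included. Rh1 also carries H1, the spectator hydride and the alkene C8-C3 held side-on, with C3 as the terminal carbon. The alkene starts lined up with the bond from Rh1 to H1, so no turn is in the barrier.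

The forecast was made blind: the forecaster saw the drawing, the type of step and a note on the start, and no number. It reasoned that a cationic metal held its hydrides and alkene tightly while pulling electron density out of the alkene, which left the alkene carbons open to hydride transfer. With little reorganisation needed, it pictured H1 sliding a short way to the terminal carbon C3 while C8 became a full metal-bound alkyl carbon. It took the strongly donating diphosphine and the remaining hydride to weaken the bonds involved and keep the barrier low, though the isopropyl groups and the quaternary ring carbon beside C8 crowded the product enough to keep the barrier from vanishing. It counted a strong carbon-hydrogen bond and a metal-alkyl bond against a metal-hydride bond and the alkene pi bond, and called the step clearly downhill. It also saw a crowded, unsaturated product with a weak metal-carbon bond, which an agostic contact or help from O7 or the methanol might partly rescue. A low, downhill step pointed it to an early saddle point, with Rh1-H1 stretched only a little and H1 still clearly on the metal.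

Now the calculation. C3-H1 forms, and Rh1-H1 and Rh1-C3 pass into an agostic contact. Rh1-H1 runs from 1.57 Å before the step to 1.61 Å at the saddle point and to 1.84 Å after the step. The guess for Rh1-H1 in the transition state, 1.68 Å, turned out 0.07 Å too long. Before the step Rh1-C3 is 2.28 Å, at the transition state 2.25 Å, after the step 2.32 Å, and C3-H1 is 1.19 Å after the step. The saddle-point length of C3-H1 is left out, as the method fixes it less well. The drawing omits it, but at the end H1 and C3 are still held by Rh1, an agostic contact. On the carbon side, C8-C3 runs from 1.37 Å before the step to 1.42 Å at the transition state and to 1.50 Å after the step, and at the saddle point Rh1-C8 is 2.20 Å, after the step 2.10 Å. At the chelate, Rh1-P2 runs from 2.28 Å through 2.32 Å at the saddle to 2.37 Å, while Rh1-P4 comes to 2.36 Å at the saddle, against 2.41 Å before the step and 2.26 Å after the step. Before the step the distance H5···O7 is 1.8 Å, at the saddle point 1.7 Å, after the step 1.7 Å.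

On to the energies. OrbMol v2 aims to copy ωB97M-V/def2-TZVPD, and a small network taught at that level on similar steps corrected the electronic energies. Electronic energies contain no zero-point energy, and a hydrogen moves in this step. The zero is the starting form, in gas-phase electronic energy. The step has an activation barrier of 2.9 kcal/mol. The path began from one initial conformer. The guess for the barrier, 6.0 kcal/mol, turned out 3.1 kcal/mol too high. The step ends 2.8 kcal/mol below its start. On end minus start the forecaster named -11.0 kcal/mol, which is 8.2 kcal/mol too low. The product then faces a barrier that comes to 5.7 kcal/mol for the way back. In one direction, forward or back, the barrier is near the error of the method. Forms with the ligands rearranged were not computed. The other steps of the cycle were not computed.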